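`C1CC([CH2:5]/[CH:3]=[CH:2]\[CH:11]=[CH:9]/[CH:4]=[CH2:7])C1`

C5 carries the cyclobutyl ring and the hydrogen H5, and it also starts a chain of three conjugated double bonds. At the far end of that chain, C7 is a bare methylene end with nothing on it. The step as drawn is `C1CC([CH2:5]/[CH:3]=[CH:2]\[CH:11]=[CH:9]/[CH:4]=[CH2:7])C1>>C1CC(\[CH:5]=[CH:3]/[CH:2]=[CH:11]\[CH:9]=[CH:4]/[CH3:7])C1`. The step drawn here, read from left to right, is a [1,7]-sigmatropic hydrogen shift. Reading the two sides against each other, H5-C7 forms and H5-C5 breaks. C5-C3, C2-C11 and C9-C4 rise to double bonds, while C3-C2, C11-C9 and C4-C7 drop to single bonds. The cyclobutyl ring ends up on a double-bond carbon, and C7 ends up as a methyl group.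

The forecaster reasoned that H5 should move through a single cyclic transition state. It pictured the chain coiled into a helix for that move. The forecaster judged that the cyclobutyl group would have a small net effect on the barrier. It expected that barrier to be clearly lower than for the same kind of shift across a single diene. On the energy balance, the forecaster reasoned that conjugation would stay unchanged between the two sides. It expected the gain to come from substitution, with a terminal alkene giving way to an internal one. The forecaster thought that the added crowding of the product would take back part of that gain, so the step should run mildly downhill.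

What follows is electronic energy at ωB97M-V/def2-TZVP on geometries from B3LYP-D3(BJ)/def2-SVP in the gas phase wherever nothing else is named, with each barrier counted from the reactant at its lowest located minimum. The bare count comes first, and here the calculation finds a barrier in electronic energy above the reactant at its lowest located minimum at ωB97M-V/def2-TZVP//B3LYP-D3(BJ)/def2-SVP in the gas phase that comes to 28.2 kcal/mol. The blind forecast of 24.0 kcal/mol for the barrier in electronic energy above the reactant at its lowest located minimum at ωB97M-V/def2-TZVP//B3LYP-D3(BJ)/def2-SVP in the gas phase came out 4.2 kcal/mol too low.

Now for the other kinds of energy. Next in line comes a barrier in electronic energy with zero-point energy above the reactant at its lowest located minimum at ωB97M-V/def2-TZVP//B3LYP-D3(BJ)/def2-SVP in the gas phase that comes to 25.7 kcal/mol. The enthalpy count shows a barrier in enthalpy above the reactant at its lowest located minimum at ωB97M-V/def2-TZVP//B3LYP-D3(BJ)/def2-SVP in the gas phase that comes to 24.8 kcal/mol. Free energy brings a barrier in free energy (harmonic, 1 atm) above the reactant at its lowest located minimum at ωB97M-V/def2-TZVP//B3LYP-D3(BJ)/def2-SVP in the gas phase that comes to 27.7 kcal/mol. Treating the low modes differently leaves a barrier in free energy (low modes after Grimme, 1 atm) above the reactant at its lowest located minimum at ωB97M-V/def2-TZVP//B3LYP-D3(BJ)/def2-SVP in the gas phase that comes to 27.1 kcal/mol.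

The standard state of a free energy says at what fixed pressure or concentration each species is taken to stand, and for dissolved species that means a fixed molarity. On that footing the harmonic treatment shows a barrier in free energy (harmonic, 1 M) above the reactant at its lowest located minimum at ωB97M-V/def2-TZVP//B3LYP-D3(BJ)/def2-SVP in the gas phase that comes to 27.7 kcal/mol. The low-mode treatment shows a barrier in free energy (low modes after Grimme, 1 M) above the reactant at its lowest located minimum at ωB97M-V/def2-TZVP//B3LYP-D3(BJ)/def2-SVP in the gas phase that comes to 27.1 kcal/mol.

The minimum at the reactant end of the path is a starting point of its own. From there the chemist reads a barrier in electronic energy above the minimum at the reactant end of the path at ωB97M-V/def2-TZVP//B3LYP-D3(BJ)/def2-SVP in the gas phase that comes to 20.3 kcal/mol.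

That leaves where the step leads. The path ends with a reaction energy of -5.5 kcal/mol in electronic energy between the minima at the two ends of the path at ωB97M-V/def2-TZVP//B3LYP-D3(BJ)/def2-SVP in the gas phase. The geometry method shows a reaction energy of -5.2 kcal/mol in electronic energy between the minima at the two ends of the path at B3LYP-D3(BJ)/def2-SVP in the gas phase. The two sides show a reaction energy of -1.2 kcal/mol in electronic energy between the separate, relaxed molecules of the two sides at ωB97M-V/def2-TZVP//B3LYP-D3(BJ)/def2-SVP in the gas phase. The blind forecast of -3.0 kcal/mol for the reaction energy in electronic energy between the separate, relaxed molecules of the two sides at ωB97M-V/def2-TZVP//B3LYP-D3(BJ)/def2-SVP in the gas phase came out 1.8 kcal/mol too low, which counts as a hit.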